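`CC/[CH:2]=[N+:6](/C)[O-:5].C[C:1](C)=[CH:9]C(F)(F)F`

I need two new bonds, C2-C9 and O5-C1, and I write the reaction down at once: `CC/[CH:2]=[N+:6](/C)[O-:5].C[C:1](C)=[CH:9]C(F)(F)F>>CC[C@H:2]1[N:6](C)[O:5][C:1](C)(C)[C@H:9]1C(F)(F)F`. As drawn, from left to right, this step is a 1,3-dipolar cycloaddition of a nitrone to an alkene.

I read the left side atom by atom. C2 carries the ethyl group and one hydrogen, and it is doubly bound to N6. N6 carries a methyl group and O5. N6 holds the positive formal charge, O5 the negative one. In the other partner C1 carries two methyl groups and is doubly bound to C9. C9 carries one hydrogen and the trifluoromethyl group.

Now the right side. C2-C9 forms. O5-C1 forms. C2-N6 drops to a single bond. C9-C1 drops to a single bond. N6 keeps O5 and its methyl group. C1 keeps its two methyl groups. I walk round the new ring: C2, N6, O5, C1, C9, back to C2. The product holds a five-membered ring. The transition state on this path has the exo shape.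

The path itself is still open. Before I follow it, I fix my terms: here the level is B3LYP-D3(BJ)/def2-SVP in the gas phase, energies are told in electronic energy and a barrier is measured from the complex of the two partners, save where something else is named. By bond order is meant the Wiberg bond order in the IAO basis.

I watch two pairs of atoms, C2 with C9 and O5 with C1, and for them once 50% of the stretch of the path in which the bonds change lies behind, the electronic energy at B3LYP-D3(BJ)/def2-SVP in the gas phase has come to 18.8 kcal/mol above the complex of the two partners; C2-C9 measures 2.27 Å (bond order 0.34), O5-C1 measures 2.10 Å (0.33). Where does the transition state lie? The transition state is reached at 52% of the stretch of the path in which the bonds change. Which of O5-C1 and C2-C9 has come further at the transition state? O5-C1 and C2-C9 are about equally far along at the transition state. How far have the two new bonds come there? The two forming bonds have made 37% of their change in bond order at the transition state, on average: by that measure (under 40% early, over 60% late) it is early; where it lies on the way, in per cent of the stretch, is another measure.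

How high is the transition state in which C2 meets C9 and O5 meets C1? The climb comes out as an 18.8 kcal/mol barrier at B3LYP-D3(BJ)/def2-SVP in the gas phase, in electronic energy, above the complex of the two partners. Beside it stands a 21.9 kcal/mol barrier at ωB97M-V/def2-TZVP//B3LYP-D3(BJ)/def2-SVP in the gas phase, in electronic energy, above the complex of the two partners.

Do C2-C9 and O5-C1 change together, or one after the other? Along the path C2-C9 and O5-C1 change together. Along the path the bonds change in one stage.

I stay with the same two pairs, C2 with C9 and O5 with C1, and for them once 100% of the stretch of the path in which the bonds change lies behind, the electronic energy at B3LYP-D3(BJ)/def2-SVP in the gas phase has come to 9.6 kcal/mol below the complex of the two partners; C2-C9 measures 1.66 Å (bond order 0.91), O5-C1 measures 1.54 Å (0.86). At 100% of that stretch the path is not yet at its end: the energy there lies 9.3 kcal/mol above the minimum at the product end of the path. The calculation gives a -18.9 kcal/mol reaction energy at B3LYP-D3(BJ)/def2-SVP in the gas phase, in electronic energy, between the minima at the two ends of the path.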